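We put two drawings on the board: the first reaction is `O[C@H:2]1[C@H:9]2[C@H]3C[C@@H:1]1[N:3]32>>O/[CH:2]=[CH:9]/[C@H]1C[CH:1]=[N:3]1`, and the second reaction is `[H]/[O+]=[C-:8]/[CH:5]=C\N>>NC=[C:5]=[CH:8]O`. Between the tricyclic amine that opens to an enol on a four-membered imine and the charged chain whose hydrogen moves to the neighbouring carbon to give an allene, which reaction has the higher free-energy barrier, and how far apart do the two barriers lie?

Let us walk through the first reaction slowly, marker in hand. The molecule on the left, `O[C@H:2]1[C@H:9]2[C@H]3C[C@@H:1]1[N:3]32`, has seven heavy atoms: one oxygen, five carbons and one nitrogen. The oxygen is a hydroxyl group on C2. Going round from C2 we meet C9, then an unlabelled ring carbon, then a methylene carbon, then C1, and C1 is bonded back to C2, so the five carbons make a ring. N3 is bonded to three of those carbons, namely C1, C9 and the unlabelled ring carbon, and it carries no hydrogen, so the nitrogen is a tertiary amine. Those bonds divide the carbon ring. C9, N3 and the unlabelled ring carbon make a three-membered ring. C2, C9, N3 and C1 make a four-membered ring. N3, C1, the methylene carbon and the unlabelled ring carbon make another four-membered ring. Counting bonds to hydrogen, we find one on the oxygen, one each on C2, C9, C1 and the unlabelled ring carbon, and two on the methylene carbon: seven in all.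

Now the changes. Two bonds break, C2-C1 and C9-N3. Both are sides of the four-membered ring that has C2, C9, N3 and C1 as its corners, and they are opposite sides. The two remaining sides change as well: C2-C9 rises to a double bond, and C1-N3 rises to a double bond. At the transition state the reacting atoms form a ring of four atoms. On the right we have `O/[CH:2]=[CH:9]/[C@H]1C[CH:1]=[N:3]1`. C2 still bears the hydroxyl group and is now doubly bonded to C9: an enol. C9 hangs from the unlabelled ring carbon. That carbon stays in a four-membered ring with the methylene carbon, C1 and N3, and the ring now contains a carbon-nitrogen double bond: an imine. Gone are the three-membered ring and the ring of five carbons. All seven bonds to hydrogen are still there, on the same atoms.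

The second reaction starts from an open chain, `[H]/[O+]=[C-:8]/[CH:5]=C\N`, of five heavy atoms with no ring at all. At one end stands the oxygen, which carries one hydrogen, a formal plus charge and a double bond to C8. C8 carries a formal minus charge and no hydrogen, and it is bonded to C5. C5 carries H5 and has a double bond to an unlabelled carbon. That carbon carries one hydrogen and, at the other end of the chain, an amino group. Counting again, we find five bonds to hydrogen: one on the oxygen, H5 on C5, one on the unlabelled carbon and two on the nitrogen.

Here one bond breaks and one forms: C5-H5 breaks and C8-H5 forms. H5 moves from one carbon to its neighbour, C8-C5 rises to a double bond, and the bond between the oxygen and C8 drops to a single bond. At the transition state C8, C5 and H5 form a ring of three atoms. On the right, `NC=[C:5]=[CH:8]O` has C5 doubly bonded on both sides, to C8 and to the unlabelled carbon, and those three carbons are an allene. C8 now bears the former H5 and a hydroxyl group, the amino group is still at the other end, and the formal charges are gone. Five bonds to hydrogen stand on the right too, with the former H5 now on C8.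

Now we look from one drawing to the other. Both reactions keep every atom they start with, and both end with a hydroxyl group on a doubly bonded carbon. Both molecules contain one oxygen and one nitrogen. The drawings part in much else. The first reaction starts from a molecule with rings and no formal charges, the second reaction from an open chain with two formal charges. The first reaction breaks two bonds between heavy atoms, and the second reaction breaks one bond, which ends at a hydrogen. Across the two drawings, one or more of the bonds that form or break in the second reaction end at a hydrogen atom, in the first reaction none does; both start from one molecule and end as one; the two are paired because their electronic barriers lie within 5.0 kcal/mol, their heavy atoms within three, they share no molecule and are not of one class.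

All barriers here stand at ωB97M-V/def2-TZVP on geometries from B3LYP-D3(BJ)/def2-SVP in the gas phase; each barrier is counted from the minimum at the reactant end of the path. A frequency calculation at B3LYP-D3(BJ)/def2-SVP gives the zero-point and thermal terms; the temperature is 298.15 K. From electronic energy to free energy, the first reaction's barrier in kcal/mol reads 49.4 (electronic energy), 47.3 (zero-point energy added), 47.3 (enthalpy), 47.2 (free energy, harmonic, 1 atm), 47.2 (free energy, low modes after Grimme, 1 M). The second reaction's barrier in kcal/mol: electronic energy 48.6; with zero-point energy 45.2; enthalpy 45.2; free energy (harmonic, 1 atm) 45.1; free energy (low modes after Grimme, 1 M) 45.1.

On the board the arrow of each reaction runs from one molecule to one molecule. A move of the standard state from 1 atm to 1 M changes neither free-energy barrier: one species goes in and one saddle point comes out in each reaction. The low modes' treatment after Grimme moves the first reaction's barrier by 0.0 and the second's by 0.0 kcal/mol in the last step, apart from the standard state.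

The two barriers, within 1.0 kcal/mol of each other in electronic energy, lie 2.1 kcal/mol apart in free energy (low modes after Grimme, 1 M), the first reaction's the higher. Zero-point energy gives +1.3, the step to enthalpy 0.0, the step to free energy 0.0 and the last step 0.0 kcal/mol to the first reaction's barrier less the second's: in sum +1.3 kcal/mol, from +0.8 kcal/mol in electronic energy to +2.1 kcal/mol in free energy (low modes after Grimme, 1 M); a plus raises the first reaction's barrier against the second's. Of the four steps zero-point energy moves the gap most; that step leads in 74 of every 100 pairs of this kind (a hydrogen at the changing bonds in one reaction alone; both from one molecule to one) drawn as this one is, computed alike, in which one step leads at all. Adding zero-point energy moves the second reaction's barrier by -3.4 and the first reaction's by -2.1 kcal/mol: the second reaction's step is the lower by 1.3 kcal/mol.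

The bond C5-H5 ties H5 to C5, the chain carbon that stands between C8 and the unlabelled carbon. Side by side, above 2,500 cm-1 the first reaction has seven modes in the reactant and seven at the saddle point, the second five and four; in both the first count equals the number of bonds to hydrogen atoms; the second reaction has one such mode fewer at its saddle point and one bond to hydrogen that breaks, C5-H5; the first reaction has none fewer and none that breaks. For the tricyclic amine and for the open chain, with the stretches of the bonds to hydrogen set apart from everything else, the first reaction's zero-point step has 0.0 from the modes above 2,500 cm-1 and -2.1 kcal/mol from all other modes together, the second's -4.5 and +1.1 kcal/mol: the part of the modes above 2,500 cm-1 is the lower in the second reaction, by 4.5 kcal/mol. Back on the board, where one hydrogen travels along the chain of the second reaction, in this pair, as in 79 of 100 of its kind, the lower zero-point step is that of the reaction with a hydrogen among the atoms whose bonds form or break; here every pair of the kind is counted, whichever step leads, and only the two zero-point steps are compared. Stretches of bonds to hydrogen make up the modes above 2,500 cm-1; the second reaction's saddle point has one such stretch fewer than the reactant, that of the bond to hydrogen that breaks, and that stretch's zero-point energy comes off the barrier; the modes above 2,500 cm-1 put 4.5 kcal/mol between the two zero-point steps, and all other modes together take back 3.2 kcal/mol of it.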